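Two groups frame the reacting chain in `c1cc([C:9]#[N+:2][N-:7][CH:5]=[CH2:1])ccn1>>c1cc([C:9]2=[N:2][N:7]=[CH:5][CH2:1]2)ccn1`: a pyridine ring on C9 at one end and a vinyl group on N7 at the other. As drawn, from left to right, this step is a 1,5-electrocyclisation of an N-vinyl nitrile imine.

The starting molecule, `[CH2:1]=[CH:5][N-:7][N+:2]#[C:9]c1ccncc1`, is an open chain of five heavy atoms, C9, N2, N7, C5 and C1, with the pyridine ring attached to C9. The ring is joined through the carbon opposite its own nitrogen, and that ring nitrogen takes no part in the bond changes. C9 carries the ring and its triple bond to N2, so it bears no hydrogen. N2 is drawn with a formal positive charge and N7 with a formal negative charge, and the two nitrogens are joined by a single bond. N7 bears no hydrogen either. Its other neighbour is C5, a carbon with one hydrogen, double-bonded to C1, the methylene end of the chain, which bears two hydrogens. The two ends of the chain, C9 and C1, are the atoms that must meet.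

C9-C1 forms, and that new bond closes the chain. C5-C1 drops to a single bond, N7-C5 rises to a double bond, and C9-N2 goes from a triple bond to a double bond. The N2-N7 link is drawn single on both sides. The product, `[CH:5]1=[N:7][N:2]=[C:9](c2ccncc2)[CH2:1]1`, is a neutral five-membered ring holding the two bonded nitrogens, with the pyridine ring still on C9 and C1 now a ring methylene between two carbons. The formal charges are gone.

Geometries from B3LYP-D3(BJ)/def2-SVP; on them electronic energies in the gas phase, barriers from the reactant at its lowest located minimum. 18.5 kcal/mol at B3LYP-D3(BJ)/def2-SVP, 14.2 kcal/mol at ωB97M-V/def2-TZVP: this step's barrier moves by -4.3 kcal/mol between the two. That move has a median of -3.2 kcal/mol in its class (52 steps computed alike) and runs from -4.3 kcal/mol to -2.9 kcal/mol in eight of ten: this step lies at the lower edge of that span. In eight of ten or more of these steps the class's median, added to the barrier at B3LYP-D3(BJ)/def2-SVP, gave the barrier at ωB97M-V/def2-TZVP to within 1.1 kcal/mol: on a next step of the class computed alike allow for that much. On this step itself 18.5 kcal/mol with the median added gives 15.3 kcal/mol, 1.1 kcal/mol from the 14.2 kcal/mol at ωB97M-V/def2-TZVP: within that allowance; taken as it is, the barrier at B3LYP-D3(BJ)/def2-SVP misses that at ωB97M-V/def2-TZVP by 4.3 kcal/mol; this step is one of the 52 steps counted.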